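In `C[Si](C)(C)O[C:2]([O:6][CH2:8][C:3]#[CH:7])=[CH2:9]>>C[Si](C)(C)O[C:2](=[O:6])[CH2:9][CH:7]=[C:3]=[CH2:8]`, one bond has to be made, C9-C7, and one has to be broken, O6-C8. A sceptic wants the remaining changes listed as well. C2-O6 rises to a double bond, C9-C2 drops to a single bond, C8-C3 rises to a double bond, and C3-C7 drops from a triple to a double bond. The trimethylsilyl group appears in none of these changes. The reacting atoms C9, C2, O6, C8, C3 and C7 form a ring of six atoms at the transition state.

The step drawn here, read from left to right, is a propargyl Claisen-type [3,3]-sigmatropic rearrangement to an allene.

What has to be known before anyone quotes a barrier for this step? How high does the saddle point stand, and above what? With which method is the energy taken? Does a surrounding medium shift it? And where does the step end?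

Before any number, the terms of the count have to be fixed: unless something else is named, an energy here is an electronic energy at ωB97M-V/def2-TZVP on geometries from B3LYP-D3(BJ)/def2-SVP in the gas phase, and a barrier is counted from the reactant at its lowest located minimum. On those terms this saddle point has a barrier in electronic energy above the reactant at its lowest located minimum at ωB97M-V/def2-TZVP//B3LYP-D3(BJ)/def2-SVP in the gas phase that comes to 26.0 kcal/mol.

A second starting point has to be examined. Following the path down from the saddle point on the reactant side ends in a minimum, and that minimum is a point to count from in its own right. The same saddle point has a barrier in electronic energy above the minimum at the reactant end of the path at ωB97M-V/def2-TZVP//B3LYP-D3(BJ)/def2-SVP in the gas phase that comes to 23.0 kcal/mol.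

Next comes the method. The geometries stay fixed, and only the energy on them is taken anew. What does each level give? With the saddle point and the minima on both sides kept as optimised at B3LYP-D3(BJ)/def2-SVP, the barrier in electronic energy above the reactant at its lowest located minimum in the gas phase comes to 21.6 kcal/mol at B3LYP-D3(BJ)/def2-SVP, 21.4 kcal/mol at B3LYP/6-31G(d), 18.8 kcal/mol at B3LYP-D3(BJ)/6-31G(d), 21.8 kcal/mol at PBE0-D3(BJ)/def2-TZVP and 26.0 kcal/mol at ωB97M-V/def2-TZVP.

How far does each one stand from the level of the geometries themselves? Three comparisons have to be looked at. First, set against B3LYP-D3(BJ)/def2-SVP, B3LYP/6-31G(d)//B3LYP-D3(BJ)/def2-SVP moves the barrier, counted from the reactant at its lowest located minimum, by 0.3 kcal/mol, which counts as about the same, both in electronic energy in the gas phase. Second, set against B3LYP-D3(BJ)/def2-SVP, B3LYP-D3(BJ)/6-31G(d)//B3LYP-D3(BJ)/def2-SVP lowers the barrier, counted from the reactant at its lowest located minimum, by 2.8 kcal/mol, both in electronic energy in the gas phase. Third, set against B3LYP-D3(BJ)/def2-SVP, PBE0-D3(BJ)/def2-TZVP//B3LYP-D3(BJ)/def2-SVP moves the barrier, counted from the reactant at its lowest located minimum, by 0.2 kcal/mol, which counts as about the same, both in electronic energy in the gas phase.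

Now the surroundings: does a continuum around the molecule move the barrier? Each of two solvents comes with two models, and all four cases need checking. Going from the gas phase to a conductor-like polarizable continuum model of acetonitrile at B3LYP-D3(BJ)/def2-SVP, in electronic energy, moves the barrier, counted from the reactant at its lowest located minimum, by 0.2 kcal/mol, which counts as about the same, and going from the gas phase to the SMD (solvation model based on density) continuum model of acetonitrile at B3LYP-D3(BJ)/def2-SVP, in electronic energy, moves the barrier, counted from the reactant at its lowest located minimum, by 0.6 kcal/mol, which counts as about the same. Going from the gas phase to a conductor-like polarizable continuum model of toluene at B3LYP-D3(BJ)/def2-SVP, in electronic energy, moves the barrier, counted from the reactant at its lowest located minimum, by 0.1 kcal/mol, which counts as about the same, and going from the gas phase to the SMD (solvation model based on density) continuum model of toluene at B3LYP-D3(BJ)/def2-SVP, in electronic energy, moves the barrier, counted from the reactant at its lowest located minimum, by 0.8 kcal/mol, which counts as about the same.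

Where does the step end? The path arrives at `[CH2:8]=[C:3]=[CH:7][CH2:9][C:2](=[O:6])O[Si](C)(C)C`, where C9-C7 is the new bond and C2-O6 is a double bond. For the step as a whole the calculation has a reaction energy in electronic energy between the minima at the two ends of the path at ωB97M-V/def2-TZVP//B3LYP-D3(BJ)/def2-SVP in the gas phase that comes to -40.9 kcal/mol. Beside that stands a reaction energy in electronic energy between the minima at the two ends of the path at B3LYP-D3(BJ)/def2-SVP in the gas phase that comes to -43.4 kcal/mol.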